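The structure under discussion is `C/[C:5](=N/N=C1/SCC(=O)N1Cc1ccccc1)[CH:4]1[CH2:2][CH2:3][CH2:1][CH2:7][CH2:6]1`. Start at the benzyl group, at the far end of the drawing. It sits on the ring nitrogen of a thiazolidinone, and the ring carbon between that nitrogen and the sulfur is double-bonded to the azine chain, whose far nitrogen is double-bonded to C5. C5 carries a methyl group and is bonded to C4 of a cyclohexane ring, C4-C6-C7-C1-C3-C2, and that ring is the moving part. The step is a cyclohexane ring leaving its chair. In the chair, C5 on C4 is axial. The ring begins as a chair and ends as a twist-boat. Both geometries and energies come from OrbMol v2, a neural network potential.

The forecaster, shown the drawing and the motion without any figure, started from the plain cyclohexane picture, treating the ring as ordinary and saturated. It reasoned that leaving the chair meant passing through a half-chair-like region in which several ring bonds were forced towards eclipsing, and that the twist-boat beyond it lay well above a simple chair. It then took C5 as a flat, imine-type carbon sitting axial on C4, crowded against the axial hydrogens across the ring, and judged that crowding moderate, as the trigonal centre could turn its flat face towards the ring. It reasoned that this strain raised the starting point and could be relieved as the ring twisted and C4 moved its substituent to a pseudo-equatorial position, which placed both the barrier and the end state slightly lower relative to this start than for bare cyclohexane. It treated the benzyl and thiazolidinone parts as spectators, with the azine chain extended away from the ring, and allowed that a loss of weak contacts offset a little of the relief. On that reasoning it committed to a barrier and an end state a little under the bare-ring values.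

What does it cost to leave the chair? Values are gas-phase electronic energy, measured from the starting minimum. The computation yields a 9.3 kcal/mol barrier. One starting conformer stands behind the barrier. The guess of 9.8 kcal/mol for the barrier turned out 0.5 kcal/mol too high. The end lies 3.7 kcal/mol above the start. The profile also carries 5.6 kcal/mol for the reverse step. On end minus start the forecaster said 4.5 kcal/mol, which is 0.8 kcal/mol too high. How does the ring's shape change along the path? In the chair the ring's puckering amplitude is 0.55 Å, at the top 0.58 Å, in the twist-boat 0.78 Å. The potential imitates ωB97M-V/def2-TZVPD. Whether this chair is the lower of the two was not computed. Other ways out of this chair, and the other chair, were not computed.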